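I look at the drawn structures. `C[C@H:7]1[C:5](=[O:6])[CH2:8][CH:3]=[C:1]1c1ccc(Cl)cc1` is a five-membered ring with a ketone in it. C5 carries the oxygen O6. C7 carries a methyl group. C1 carries the 4-chlorophenyl group and is double-bonded to C3. The other member, `C[C@H:7]1[C:5](=[O:6])[CH2:8][CH:3]=[C:1]1C(F)(F)F`, has a trifluoromethyl group on C1, and that is the one change.

Which bonds go? Two bonds break, C7-C5 and C8-C5, and C5 leaves with O6 as carbon monoxide. C5-O6 rises to a triple bond. C7-C1 rises to a double bond. C3-C8 rises to a double bond. C1-C3 drops to a single bond. I commit to this: the varied group stands on a reacting atom, in the middle of the diene that forms.

The forecaster pictured electron density flowing from the two stretching bonds into a pi system over C7, C1, C3 and C8. It reasoned that the 4-chlorophenyl ring would share in that delocalisation. The aryl ring should help the partly formed diene more than the reactant. The forecaster thought that the trifluoromethyl group would have no pi system to offer. It concluded that the 4-chlorophenyl member would have the lower barrier, and it guessed how wide the gap would be.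

What follows is electronic energy at ωB97M-V/def2-TZVP on geometries from B3LYP-D3(BJ)/def2-SVP in the gas phase wherever nothing else is named, with each barrier counted from the reactant at its lowest located minimum. On the direction, the blind forecast that the 4-chlorophenyl member would have the lower barrier does not hold: the barrier in electronic energy above the reactant at its lowest located minimum at ωB97M-V/def2-TZVP//B3LYP-D3(BJ)/def2-SVP in the gas phase for the trifluoromethyl member, 54.5 kcal/mol, is lower than that for the 4-chlorophenyl member, 55.6 kcal/mol. The blind forecast of 2.0 kcal/mol for the gap by which the 4-chlorophenyl member would lie below the other, both barriers taken in electronic energy above the reactant at its lowest located minimum at ωB97M-V/def2-TZVP//B3LYP-D3(BJ)/def2-SVP in the gas phase, came out 3.1 kcal/mol too large. Side by side, the barrier in electronic energy above the reactant at its lowest located minimum at ωB97M-V/def2-TZVP//B3LYP-D3(BJ)/def2-SVP in the gas phase of the trifluoromethyl member lies 1.1 kcal/mol below that of the 4-chlorophenyl member.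

Now I go to the transition states. C7 is bonded directly to C1. C8 reaches C1 through C3. The bonds to ask about are C7-C5, then C8-C5. Bond orders are Wiberg bond orders in the IAO basis, at B3LYP-D3(BJ)/def2-SVP.

With the 4-chlorophenyl group in place, C7-C5 at the transition state of the 4-chlorophenyl member, 2.10 Å, and C8-C5, 2.13 Å, are about the same. At the transition state of the 4-chlorophenyl member, C8-C5 and C7-C5 are about equally far along. With the trifluoromethyl group in place, C7-C5 at the transition state of the trifluoromethyl member, 2.11 Å, is shorter than C8-C5, 2.16 Å. Across the pair, the two members are about the same in the C7-C5 distance, the C8-C5 distance, the share of its change in bond order that C7-C5 has made and the share of its change in bond order that C8-C5 has made, all at the transition state. As for the position on the path, the transition state is central in both members.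

Where does the step end? The reaction energy in electronic energy between the separate, relaxed molecules of the two sides at ωB97M-V/def2-TZVP//B3LYP-D3(BJ)/def2-SVP in the gas phase for the 4-chlorophenyl member, 25.1 kcal/mol, is lower than that for the trifluoromethyl member, 27.6 kcal/mol.

One last look at the two barriers, on the geometry's own method. The barrier in electronic energy above the reactant at its lowest located minimum at B3LYP-D3(BJ)/def2-SVP in the gas phase for the 4-chlorophenyl member, 53.6 kcal/mol, is higher than that for the trifluoromethyl member, 52.1 kcal/mol.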